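This case can be read from what sits on the reacting atoms: a two-carbon chain carries an oxazole ring at one end and the single-bonded oxygen of a formate ester at the other, as drawn in `c1coc([CH2:3][CH2:6][O:7][CH:5]=[O:4])n1>>[OH:4][CH:5]=[O:7].c1coc([CH:3]=[CH2:6])n1`. The step drawn here, read from left to right, is an ester pyrolysis (syn elimination of an acid from a carboxylic or carbonic ester).

C3 is the chain carbon attached to the oxazole ring, at the ring carbon that lies between the ring oxygen and the ring nitrogen. Besides that ring and C6, C3 bears two hydrogens, and H3 is the one that moves. C6 is a methylene carbon joined to the ester oxygen O7. O7 is joined to C5, and C5 bears one hydrogen and the carbonyl oxygen O4, so the acid part of the ester is formic acid, with no carbon substituent on C5. The oxazole ring has five atoms, and none of its bonds changes.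

Read along the bonds, the atoms run H3, C3, C6, O7, C5, O4, so the hydrogen on C3 and the carbonyl oxygen are the two ends of one chain of six atoms. At the saddle point these reacting atoms form a ring of six atoms. Two bonds break, H3-C3 and C6-O7, and one new bond forms, H3-O4. O7-C5 rises to a double bond and C5-O4 drops to a single bond, so O7 is now the carbonyl oxygen of formic acid, `[O:7]=[CH:5][OH:4]`, and O4 bears the former H3. C3-C6 rises to a double bond, and the oxazole ring now bears a vinyl group, `C=Cc1ncco1`.

Both barriers are electronic energies in the gas phase, counted from the reactant at its lowest located minimum, on geometries from B3LYP-D3(BJ)/def2-SVP. This step's barrier reads 44.0 kcal/mol at B3LYP-D3(BJ)/def2-SVP and 44.1 kcal/mol at B3LYP-D3(BJ)/def2-TZVP, a move by +0.1 kcal/mol. For that change the class's median is -1.0 kcal/mol over 202 steps computed alike; eight of ten lie between -1.7 kcal/mol and +0.1 kcal/mol; this step lies at the upper edge of that span. In eight of ten or more of these steps the class's median, added to the barrier at B3LYP-D3(BJ)/def2-SVP, gave the barrier at B3LYP-D3(BJ)/def2-TZVP to within 1.1 kcal/mol: on a next step of the class computed alike allow for that much. For this step the sum is 43.0 kcal/mol and the barrier at B3LYP-D3(BJ)/def2-TZVP 44.1 kcal/mol: 1.1 kcal/mol apart, within the allowance; without the median added the miss is 0.1 kcal/mol; this step is one of the 202 steps counted.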